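`O=C(O)c1cnc[n:3][c:4]1[NH:1][C:6](=[O:2])[c:7]1ccc(SC(F)(F)F)cc1`

Look first at C6-N1, the bond from the carbonyl carbon to the nitrogen that carries H1 and the pyrimidine ring. `O=C(O)c1cnc[n:3][c:4]1[NH:1][C:6](=[O:2])[c:7]1ccc(SC(F)(F)F)cc1` You can see a carboxylic acid on the ring carbon beside C4, and a benzene ring on C6 with its trifluoromethylthio group at the far end. What happens here is a rotation about the bond from carbon to nitrogen of an N-aryl amide. In the form it leaves C4 stands on the side of O2, and in the form it reaches H1 does. The origin of energies and geometries is a neural network potential, OrbMol v2.

A forecaster studied this drawing alone. The forecaster took the start as the ordinary trans amide and the end as the cis form, with the link between the nitrogen lone pair and the carbonyl broken at the transition state. The barrier was judged to lie below that of a simple amide, as the electron-poor pyrimidine ring with its acid already drew much of the lone pair away and the aryl group on C6 also fed the carbonyl. H1 was pictured as hydrogen bonded to the acid carbonyl oxygen, a contact that held the ring level with N1 and could survive the turn. That contact also forced N3 to face O2, and the forecaster reckoned that the repulsion between their lone pairs strained the start and eased as the acyl group turned. At the transition state, the forecaster thought, the nitrogen lone pair could push further into the pyrimidine, and with nothing around the molecule to favour the polar amide, the figure was set below the usual anilide value. The axis was pictured as starting slightly long for an amide and stretching as it lost its partial double bond at the transition state.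

What does the calculation give for the climb? Numbers mean gas-phase electronic energy, measured from the first minimum. You are looking at a 5.5 kcal/mol barrier. The path was followed from a single initial conformer. The forecast of 12.0 kcal/mol for the barrier lay 6.5 kcal/mol too high. The end lies at 0.2 kcal/mol against the start, which counts as level. The potential was trained to match ωB97M-V/def2-TZVPD.

And the axis? C6-N1 is 1.40 Å in the form it leaves, 1.45 Å at the transition state and 1.40 Å in the form it reaches. On the axis at the saddle point the forecaster named 1.43 Å, which is 0.02 Å too short.

How far does the amide turn? The torsion angle O2-C6-N1-H1 moves from about 160° in the form it leaves to 88° in the transition state and to about 20° in the form it reaches. The dihedral angle O2-C6-N1-C4 reads -73° at the transition state, against about -5° in the form it leaves and about -145° in the form it reaches.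

What happens around the axis? The total of the bond angles around N1 goes from 359° in the form it leaves to about 355° at the saddle and to 359° in the form it reaches. C6-O2 is 1.20 Å in the transition state, against 1.20 Å in the form it leaves and 1.21 Å in the form it reaches. The departure from flat about N1-C4 goes from about 15° in the form it leaves to about 15° at the transition state and to about 5° in the form it reaches.

Does anything else move? A turn about C6-C7 comes with the motion. Only one of the two paths over the top was followed.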